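A: How far, and which way, does the barrier of this step shift between two kinds of calculation on one set of geometries, and what do I allow for on a next step of its kind?

B: Start from the drawing, `C=[C:2]([N:1]=[C:4]=O)[N:7](C)N>>C=[C:2]=[N:1][C:4](=O)[N:7](C)N`, where C2 carries a methylene end, N1 and N7. Sorted by what happens to the bonds, this step stands with steps that start from one molecule, from a public data set, recomputed alike, in which likewise a carbon-nitrogen bond forms, a carbon-nitrogen bond breaks, a carbon-nitrogen single bond becomes a double bond and a carbon-nitrogen double bond becomes a single bond. The sorting looks at the changing bonds and at which of them share an atom, at nothing beyond in the molecule; the members hold up to 10 non-hydrogen atoms.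

Now take the reactant group by group. C2 is a vinyl carbon, with a double bond to the methylene end and single bonds to two nitrogens. N1 belongs to an isocyanate group: it is double-bonded to C4, and C4 is double-bonded to an oxygen. N7 bears a methyl group and an amino group, which makes it one end of a hydrazine unit. The N7-C2 bond breaks, and N7-C4 is the new bond, at the central carbon of the isocyanate group. The N1-C4 bond drops to a single bond, and the C2-N1 bond rises to a double bond. At the saddle point the reacting atoms N7, C2, N1 and C4 form a ring of four atoms. In the product C2 bears two double bonds, one to the methylene end and one to N1, a ketenimine unit, and C4 is a carbonyl carbon between N1 and N7.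

Counted from the minimum at the reactant end of the path: electronic energies, gas phase, geometries from B3LYP-D3(BJ)/def2-SVP throughout. At B3LYP/def2-SVP this step's barrier is 49.2 kcal/mol, at B3LYP-D3(BJ)/def2-SVP 49.1 kcal/mol: a move by -0.1 kcal/mol. Of its class 116 steps are computed alike: for them that move has a median of -0.7 kcal/mol, and eight of ten lie between -2.3 kcal/mol and 0.0 kcal/mol: this step lies inside that span. The class moves by -0.7 kcal/mol in the median, by less than its allowance; on a single step the median may help or not; the barrier at B3LYP-D3(BJ)/def2-SVP of a next step computed alike is estimated by its barrier at B3LYP/def2-SVP with the class's median added, give or take 1.6 kcal/mol: the sum lay that near in eight of ten or more of the steps counted. Taken as it is, this step's barrier at B3LYP/def2-SVP misses the one at B3LYP-D3(BJ)/def2-SVP by 0.1 kcal/mol; with the median added it reads 48.5 kcal/mol and misses by 0.6 kcal/mol: within the allowance; here the barrier at B3LYP/def2-SVP taken as it is lies nearer than the sum. This step is one of the 116 steps counted.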